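`COC(=O)C[C:9]#[C:6][CH2:7][O:8][S:1]c1ccccc1`

I start with what is drawn. S1 carries a phenyl ring and is bonded to O8. O8 sits on the methylene carbon C7. C7 is joined to C6, and C6 is triple-bonded to C9. C9 carries a methylene group, and that methylene leads on to a methyl ester. Here is the whole step, with its labels: `COC(=O)C[C:9]#[C:6][CH2:7][O:8][S:1]c1ccccc1>>COC(=O)C[C:9](=[C:6]=[CH2:7])[S@:1](c1ccccc1)=[O:8]`. As drawn, from left to right, this step is a [2,3]-sigmatropic rearrangement of a propargylic sulfenate to an allenyl sulfoxide.

I read the changes off the two sides. C9-S1 forms. C7-O8 breaks. In the drawing, O8 ends double-bonded to S1. C6 ends between double bonds to C7 and C9.

What would one expect from the structures alone? The forecaster pictured one cyclic transition state and no intermediate. It expected a path in a single stage. The forecaster reasoned that the product would lie much lower than the reactant. It concluded that the transition state should come early. The forecaster thought the carbon-oxygen bond to C7 the softest in the reactant. It reasoned that this bond should stretch first, and it expected the breaking to run ahead of the forming. The forecaster judged shifts of this kind facile. It expected the change from alkyne to allene and the new sulfoxide to add drive, and it thought the barrier should be easy to cross.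

Now I go to the calculation. Unless something else is named, an energy here is an electronic energy at B3LYP-D3(BJ)/def2-SVP in the gas phase and a barrier is counted from the minimum at the reactant end of the path. Bond orders are Wiberg bond orders in the IAO basis and charges are IAO charges.

My eye goes to C9-S1 and C7-O8. The point at 2% of the stretch of the path in which the bonds change has an electronic energy at B3LYP-D3(BJ)/def2-SVP in the gas phase of 9.5 kcal/mol above the minimum at the reactant end of the path, with 2.82 Å for C9-S1 (bond order 0.04), 1.48 Å for C7-O8 (0.88).

Where does the transition state lie? The transition state lies at 42% of the stretch of the path in which the bonds change. The blind forecast that the transition state would be early does not hold: the two forming and breaking bonds have made 52% of their change in bond order at the transition state, on average: by that measure (under 40% early, over 60% late) it is central; where it lies on the way, in per cent of the stretch, is another measure.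

Do the two bonds change together or one after the other? C7-O8 has made half of its change by 37% of the stretch of the path in which the bonds change. C9-S1 has made half of its change by 46% of that stretch. The blind forecast that C7-O8 would change before C9-S1 along the path has the numbers leaning for it: they put C7-O8 ahead, though not by enough on every measure for a firm call.

How high is the barrier? The calculation gives a 23.0 kcal/mol barrier at ωB97M-V/def2-TZVP//B3LYP-D3(BJ)/def2-SVP in the gas phase, in electronic energy, above the minimum at the reactant end of the path. Beside it stands a 21.4 kcal/mol barrier at B3LYP-D3(BJ)/def2-SVP in the gas phase, in electronic energy, above the minimum at the reactant end of the path. The blind forecast of 17.0 kcal/mol for the barrier in electronic energy above the minimum at the reactant end of the path at B3LYP-D3(BJ)/def2-SVP in the gas phase turned out 4.4 kcal/mol too low. For the shape of the path, the blind forecast that the path would run in one stage holds: the path has a single stage.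

Now I take the other side of the transition state, with C9-S1 and C7-O8 again. The point at 99% of the stretch of the path in which the bonds change has an electronic energy at B3LYP-D3(BJ)/def2-SVP in the gas phase of 11.2 kcal/mol above the minimum at the reactant end of the path, with 1.92 Å for C9-S1 (bond order 0.72), 2.89 Å for C7-O8 (0.03). At 99% of that stretch the path is not yet at its end: the energy there lies 2.8 kcal/mol above the minimum at the product end of the path. The step has a reaction energy of 8.4 kcal/mol at B3LYP-D3(BJ)/def2-SVP in the gas phase, in electronic energy, between the minima at the two ends of the path. At this level, the blind forecast that the product would lie much lower than the reactant put the product too low. The def2-SVP basis is too small for the bonds of oxidised sulfur. On the same geometries the more reliable ωB97M-V/def2-TZVP gives this step a reaction energy of 0.0 kcal/mol.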